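The ring of atoms in which the bonds change is the first thing to pin down, and the drawn reaction has to be in view for that: `O=[N+]([O-])/[CH:6]=[CH:4]/[CH:5]=[CH2:8].O=C1NC(=O)[CH:2]=[CH:3]1>>O=C1NC(=O)[C@H:2]2[C@@H:6]([N+](=O)[O-])[CH:4]=[CH:5][CH2:8][C@@H:3]12`. As drawn, from left to right, this step is a Diels-Alder reaction. Reading the structures, C8-C3 forms and C6-C2 forms, so two new bonds join the molecules. C6 carries the nitro group, and C2 and C3 belong to the five-membered ring that holds the nitrogen. C8-C5, C4-C6 and C3-C2 each drop to a single bond, and C5-C4 rises to a double bond. At the saddle point C8, C5, C4, C6, C2 and C3 form a ring of six atoms, and the shape is endo. The saddle point and the minima on both sides were optimised at B3LYP-D3(BJ)/def2-SVP in the gas phase.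

What has to be known now? How high is this saddle point, and how far does that number differ from level to level? Here the level is B3LYP-D3(BJ)/def2-SVP in the gas phase, energies are told in electronic energy and a barrier is measured from the separated molecules, save where something else is named. The step carries a barrier that comes to 7.3 kcal/mol above the separated molecules, in electronic energy at B3LYP-D3(BJ)/def2-SVP in the gas phase. Between its two ends stands a -47.7 kcal/mol reaction energy between the separate, relaxed molecules of the two sides, in electronic energy at B3LYP-D3(BJ)/def2-SVP in the gas phase.

What happens if the functional stays and the basis set is exchanged? The calculation gives a barrier that comes to 7.6 kcal/mol above the separated molecules, in electronic energy at B3LYP-D3(BJ)/6-31G(d)//B3LYP-D3(BJ)/def2-SVP in the gas phase. For the two ends it has a -45.7 kcal/mol reaction energy between the separate, relaxed molecules of the two sides, in electronic energy at B3LYP-D3(BJ)/6-31G(d)//B3LYP-D3(BJ)/def2-SVP in the gas phase. How large is the shift? Going from B3LYP-D3(BJ)/def2-SVP to B3LYP-D3(BJ)/6-31G(d)//B3LYP-D3(BJ)/def2-SVP, in electronic energy in the gas phase, moves the barrier, counted from the separated molecules, by 0.3 kcal/mol: the two values count as about the same.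

And with another functional on that basis set? This single point yields a barrier that comes to 9.8 kcal/mol above the separated molecules, in electronic energy at M06-2X/6-31G(d)//B3LYP-D3(BJ)/def2-SVP in the gas phase. The ends are separated by a -52.7 kcal/mol reaction energy between the separate, relaxed molecules of the two sides, in electronic energy at M06-2X/6-31G(d)//B3LYP-D3(BJ)/def2-SVP in the gas phase. What is the shift this time? Going from B3LYP-D3(BJ)/def2-SVP to M06-2X/6-31G(d)//B3LYP-D3(BJ)/def2-SVP, in electronic energy in the gas phase, raises the barrier, counted from the separated molecules, by 2.5 kcal/mol.

A third functional can be tried on the basis set of the geometry's own level. What does it say? The saddle point now stands at a barrier that comes to 11.5 kcal/mol above the separated molecules, in electronic energy at ωB97X-D/def2-SVP//B3LYP-D3(BJ)/def2-SVP in the gas phase. The ends come out with a -55.8 kcal/mol reaction energy between the separate, relaxed molecules of the two sides, in electronic energy at ωB97X-D/def2-SVP//B3LYP-D3(BJ)/def2-SVP in the gas phase. Is there a shift here too? Going from B3LYP-D3(BJ)/def2-SVP to ωB97X-D/def2-SVP//B3LYP-D3(BJ)/def2-SVP, in electronic energy in the gas phase, raises the barrier, counted from the separated molecules, by 4.2 kcal/mol.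

One question remains: what does that third functional give with a further basis set? The answer is a barrier that comes to 16.5 kcal/mol above the separated molecules, in electronic energy at ωB97X-D/def2-TZVP//B3LYP-D3(BJ)/def2-SVP in the gas phase. Its ends show a -46.4 kcal/mol reaction energy between the separate, relaxed molecules of the two sides, in electronic energy at ωB97X-D/def2-TZVP//B3LYP-D3(BJ)/def2-SVP in the gas phase. And the shift? Going from B3LYP-D3(BJ)/def2-SVP to ωB97X-D/def2-TZVP//B3LYP-D3(BJ)/def2-SVP, in electronic energy in the gas phase, raises the barrier, counted from the separated molecules, by 9.2 kcal/mol.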